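Here is today's case: `c1cc(CO[C:2]2C[C@@H](O)[C@H](O)[CH:6]=[CH:7]2)c(cc1)[N+]([O-])=O.[CH2:9]=[CH:5]C(OC)=O>>[CH:7]1=[CH:6][C@@H](O)[C@@H](C[C@:2]1([CH2:9][CH:5]C(=O)OC)OCc1ccccc1[N+]([O-])=O)O`. The forecaster thought at once of C2 as a tertiary allyl radical that carried an ether oxygen. In kind, the step is an addition of a carbon radical to an alkene that carries an acceptor group. The ring is six-membered and bears two hydroxyl groups. The drawing shows one new bond, C2-C9, at the unsubstituted end of the methyl acrylate.

What would help this attack? The forecaster reasoned that the lone pair on the ether oxygen would make the radical nucleophilic. It argued that a nucleophilic radical would suit the electron-poor alkene, and that polar stabilisation should help at the saddle point.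

And what would work against it? The forecaster expected the allyl delocalisation to be largely given up as C2 pyramidalised. It reasoned that the new radical at C5 would regain only part of that stabilisation through the ester group. The new bond at a fully substituted carbon was thought to be weakened as well. You would therefore expect, with the forecaster, a step that was only modestly exothermic.

Now, how would that bear on the barrier? A stabilised radical with a small driving force should face a clearly higher barrier than a simple alkyl radical. The forecaster also reasoned that contacts between the two partners would be lost on going up, and that this would add a little more.

What about the forming bond? The forecaster judged that the weak driving force would place the transition state somewhat later than for reactive radicals. It expected the forming bond to remain long, and it thought the stabilised centre would help to fix its value.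

Let us turn to the calculation. Both geometries and energies stem from OrbMol v2, a neural network potential. Counting starts at the complex of the two partners, with gas-phase electronic energy.

How high is the climb? You get a barrier that comes to 14.6 kcal/mol. The blind forecast of 12.0 kcal/mol for the barrier lies 2.6 kcal/mol under the calculated value. The start is one located arrangement of the partners, in one conformer, which need not be the lowest.

And the balance of the whole step? It comes with a reaction energy that comes to -4.5 kcal/mol between the minima at either end.

Now compare the three pictures, bond by bond. In the methyl acrylate part you find a C9-C5 length of 1.32 Å at the path's start, C9-C5 at 1.37 Å at the saddle and C9-C5 at 1.48 Å at the product end of the path. The ring bond at the radical carbon shows C2-C7 measuring 1.38 Å at the path's start, C2-C7 at 1.45 Å in the transition structure and C2-C7 at 1.51 Å at the path's end. Its neighbour in the ring has C7-C6 measuring 1.38 Å at the reactant end, C7-C6 at 1.34 Å at the saddle and C7-C6 at 1.32 Å at the product end of the path.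

That leaves the new bond. The product has C2-C9 at 1.56 Å at the path's end, and the saddle point has C2-C9 at 2.13 Å at the saddle point. The forecast of 2.23 Å for C2-C9 is 0.10 Å longer than the calculated value. The potential imitates ωB97M-V with def2-TZVPD.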